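The question is how high the barrier of the step `CO[C:8](=O)[C@@:4]1(C)[CH:7]=[CH:3][C:9](CC#N)=[CH:2]1>>CO[C:8](=O)[C@H:2]1[C:4](C)=[CH:7][CH:3]=[C:9]1CC#N` lies, how long the bonds C8-C2 and C8-C4 are at the transition state, and where along the path that transition state stands.

The forecaster could see the structures, the bonds that change, the level, the medium and what was asked; it could see no number of the calculation. Anyone can read the following from the drawing. The reactant `CO[C:8](=O)[C@@:4]1(C)[CH:7]=[CH:3][C:9](CC#N)=[CH:2]1` is built on a five-membered carbon ring. C4 is its quaternary corner and carries the methyl group and the ester group, whose carbon is C8. Double bonds join C7 to C3 and C9 to C2, C9 carries the cyanomethyl group, and C2 carries a hydrogen. C2 and C4 are neighbours in the ring. On going to `CO[C:8](=O)[C@H:2]1[C:4](C)=[CH:7][CH:3]=[C:9]1CC#N`, C8-C2 forms and C8-C4 breaks. C4-C7 and C9-C3 each rise to a double bond, while C2-C9 and C3-C7 each drop to a single bond. C2 is the new saturated corner of the ring, and the methyl group stays on C4.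

As drawn, from left to right, this step is a [1,5]-sigmatropic shift of an acyl group around a cyclopentadiene ring.

The forecaster reasoned that an ester group should migrate more easily than an alkyl group, because its carbonyl carbon could use a low-lying pi orbital to bind both ring termini at once. It reasoned that the methyl group on C4 should add a push that weakens C8-C4. The forecaster judged the cyanomethyl group on C9 to be too remote to do much. The forecaster inferred a figure for the barrier from these points. The forecaster pictured C8 nearly symmetrically bridged between C2 and C4, with both partial bonds long and of similar length. It expected the transition state to lie centrally between reactant and product. The forecaster reasoned that a bond leaving a quaternary carbon should stretch slightly beyond a bond going to a methine carbon. It expected C8-C4 to come out slightly longer than C8-C2.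

The answer takes the bonds in turn, beginning with the one that breaks. The path opens with C8-C4 measuring 1.53 Å at the reactant end of the path, and the optimised saddle point has C8-C4 measuring 1.91 Å at the transition state. The forecast of 2.18 Å for C8-C4 is 0.27 Å longer than the calculated value.

On the forming side, the same structure has C8-C2 measuring 1.90 Å. The forecast of 2.12 Å for C8-C2 is 0.22 Å longer than the calculated value. C8-C2 at the transition state, 1.90 Å, and C8-C4, 1.91 Å, are about the same. The new bond then reaches C8-C2 measuring 1.52 Å at the product end of the path.

Next comes the question of how far the bonds have come, and here bond orders are Wiberg bond orders in the IAO basis and charges are IAO charges, at B3LYP-D3(BJ)/def2-SVP. The saddle point carries a C8-C2 bond order of 0.41 at the transition state and a C8-C4 bond order of 0.43. Around the ring stand a C4-C7 bond order of 1.31 and a C9-C3 bond order of 1.38. Beside them the calculation has a C2-C9 bond order of 1.35 and a C3-C7 bond order of 1.47. In terms of progress, C8-C2 has made 43% of its change in bond order, and C8-C4 has made 54% of its change in bond order. The two forming and breaking bonds have made 48% of their change in bond order on average. The blind forecast that the transition state would be central holds: this is a central transition state.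

Along the path the bonds change in one stage. The saddle point has a single imaginary frequency of 603i cm-1, and of the stretching of the two forming and breaking bonds in the imaginary mode, C8-C2 makes up 52%. The charge on the ester carbon runs from 0.52 e on C8 at the reactant end of the path to 0.52 e on C8 at the transition state.

What remains is the energy of the path. Energies are given in free energy (harmonic, 1 atm) at ωB97M-V/def2-TZVP//B3LYP-D3(BJ)/def2-SVP in the gas phase and a barrier is counted from the minimum at the reactant end of the path, unless something else is named. The step comes with a reaction energy of -3.8 kcal/mol at ωB97M-V/def2-TZVP//B3LYP-D3(BJ)/def2-SVP in the gas phase, in free energy (harmonic, 1 atm), between the minima at the two ends of the path. A continuum medium is the next thing to try. Going from the gas phase to the SMD (solvation model based on density) continuum model of acetonitrile at B3LYP-D3(BJ)/def2-SVP, in electronic energy, moves the barrier, counted from the reactant at its lowest located minimum, by 0.0 kcal/mol: the two values count as about the same. With the saddle point and the minima on both sides kept as optimised at B3LYP-D3(BJ)/def2-SVP, the barrier in free energy (harmonic, 1 atm) above the minimum at the reactant end of the path in the gas phase comes to 27.2 kcal/mol at B3LYP-D3(BJ)/def2-SVP, 27.4 kcal/mol at B3LYP-D3(BJ)/6-31G(d), 27.9 kcal/mol at M06-2X/6-31G(d), 26.7 kcal/mol at PBE0-D3(BJ)/def2-TZVP and 30.1 kcal/mol at ωB97M-V/def2-TZVP. The blind forecast of 27.0 kcal/mol for the barrier in free energy (harmonic, 1 atm) above the minimum at the reactant end of the path at ωB97M-V/def2-TZVP//B3LYP-D3(BJ)/def2-SVP in the gas phase lies 3.1 kcal/mol under the calculated value.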